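`[CH:2]#[N+:8][CH2-:4].C1CC([CH:9]=[CH2:7])C1`

Two bonds have to be made in this reaction, C2-C9 and C4-C7: `[CH:2]#[N+:8][CH2-:4].C1CC([CH:9]=[CH2:7])C1>>C1CC([C@H:9]2[CH:2]=[N:8][CH2:4][CH2:7]2)C1`. C9-C7 drops to a single bond, and C2-N8 drops from a triple to a double bond. Search the drawing for a bond that must break and you find none: every pair of atoms bonded on the left is still bonded on the right.

Now take the partners one at a time. The left one, `[CH:2]#[N+:8][CH2-:4]`, is a chain of three heavy atoms. C2 carries one hydrogen and a triple bond to N8, N8 bears the positive charge, and C4 is a methylene end with the negative charge. The other partner, `[CH2:7]=[CH:9]C1CCC1`, is a four-membered carbon ring with a vinyl group on it. C9 is the alkene carbon attached to that ring, and C7 is the terminal methylene.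

You can see what the labels ask for: C2 goes to C9, and C4 goes to C7. The product, `[CH:2]1=[N:8][CH2:4][CH2:7][C@H:9]1C1CCC1`, holds a five-membered ring with one nitrogen in it, and the four-membered ring stands on it as a substituent. In that product C9 carries the four-membered ring and one hydrogen, C2 keeps its one hydrogen, and C4 and C7 are methylene groups of the new ring.

The step drawn here, read from left to right, is a 1,3-dipolar cycloaddition of a nitrile ylide to an alkene.

So let us walk along the path, and you need two conventions for that. Unless the sentence names something else, read every energy as electronic energy at B3LYP-D3(BJ)/def2-SVP in the gas phase and every barrier as measured from the complex of the two partners. Bond orders are Wiberg bond orders in the IAO basis.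

Put your eye on the atom pairs that will bond, C2 with C9 and C4 with C7: at 3% of the stretch of the path in which the bonds change, the electronic energy at B3LYP-D3(BJ)/def2-SVP in the gas phase is 4.1 kcal/mol above the complex of the two partners, with C2-C9 at 2.79 Å (bond order 0.06), C4-C7 at 2.82 Å (0.06).

Where does the transition state lie? The transition state is reached at 36% of the stretch of the path in which the bonds change.

How high is that? The calculation gives an 8.5 kcal/mol barrier in electronic energy above the complex of the two partners at B3LYP-D3(BJ)/def2-SVP in the gas phase. Beside it stands a 9.9 kcal/mol barrier in electronic energy above the complex of the two partners at ωB97M-V/def2-TZVP//B3LYP-D3(BJ)/def2-SVP in the gas phase.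

And is this transition state early or late? At the transition state the two forming bonds stand, on average, at 25% of their change in bond order; under 40% counts as early and over 60% as late, so it is early; the per cent of the stretch measures something else, the place on the way.

You have two new bonds to keep apart, so ask this next: which of them has come further at the transition state? C4-C7 and C2-C9 are about equally far along at the transition state.

Over the whole stretch, do the two bonds change together or one after the other? Along the path C4-C7 and C2-C9 change together.

At what point of the stretch is each of them half changed? C2-C9 is half changed at 55% of the stretch of the path in which the bonds change, and C4-C7 is half changed at 52% of that stretch.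

Return to C2-C9 and C4-C7: at 96% of the stretch of the path in which the bonds change, the electronic energy at B3LYP-D3(BJ)/def2-SVP in the gas phase is 49.9 kcal/mol below the complex of the two partners, with C2-C9 at 1.73 Å (bond order 0.90), C4-C7 at 1.71 Å (0.95).

From the point at 96% of that stretch the energy has 16.2 kcal/mol yet to fall to the minimum at the product end of the path. The step as drawn has a -66.1 kcal/mol reaction energy in electronic energy between the minima at the two ends of the path at B3LYP-D3(BJ)/def2-SVP in the gas phase. On the same geometries the more reliable ωB97M-V/def2-TZVP gives this step a reaction energy of -73.2 kcal/mol.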